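On seeing `O=CC1C[CH:7]1[C:3](=O)[OH:8]`, the forecaster thought of a carboxylic acid that would give up carbon dioxide through a small cyclic arrangement of the reacting atoms. The drawn structures set the task. In the reactant H8 is bonded to O8, and C3, the carboxyl carbon, is bonded to the ring carbon C7. In the products `O=CC1C[CH2:7]1` and `O=[C:3]=[O:8]` the hydrogen sits on C7. Between the two pictures C7-H8 forms, O8-H8 breaks and C7-C3 breaks.

The forecaster reasoned that the aldehyde group, placed on the neighbouring ring carbon, could offer no wider hydrogen relay. It reasoned that this group could not take up by conjugation any negative charge on C7, and that its help would be inductive only. The forecaster expected the carboxyl group to have to bend strongly to bring H8 to C7. The barrier should then lie in the range that the forecaster assumed for simple aliphatic acids reacting in this manner. The forecaster argued that the exocyclic orbital of a cyclopropyl carbon would carry carbanionic character somewhat better than that of an ordinary alkyl carbon. With the formyl group's small pull added, the forecaster expected a barrier in the lower middle of that range. For the hydrogen, the forecaster pictured an atom in flight that would have largely left oxygen. Both of its contacts were expected to be stretched beyond normal bonds by a comparable amount. The forecaster judged that the energy change of the reaction would be small, so that nothing should skew the saddle point. With C7-C3 expected to be substantially but not completely broken, the forecaster concluded that the transition state would be central.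

The saddle point and the energies are the RGD1 data set's: electronic energies at B3LYP-D3/TZVP in the gas phase, each side as the set optimised it, each molecule on its own. The set assigned the saddle point to this reaction with a trained classifier and reports no path followed from it at a DFT level. Bond orders (Wiberg, IAO basis) and IAO charges are ours, at B3LYP-D3(BJ)/def2-SVP on the set's geometries.

At the saddle point the reacting atoms H8, O8, C3 and C7 form a ring of four atoms. The optimised structure has C7-H8 at 1.28 Å at the transition state. On this new contact: the forecast of 1.42 Å for C7-H8 came out 0.14 Å too long, which counts as a hit. The bond to oxygen appears with O8-H8 at 1.39 Å, and the forecast of 1.28 Å for O8-H8 came out 0.11 Å too short, which counts as a hit. The carbon-carbon bond to the departing carboxyl group is found with C7-C3 at 1.80 Å and a bond order of 0.54 for C7-C3. In terms of bond order, C7-H8 stands at 43% of its change in bond order, and O8-H8 stands at 69% of its change in bond order. C7-C3 stands at 44% of its change in bond order. The three forming and breaking bonds have made 52% of their change in bond order on average. The blind forecast that the transition state would be central holds: this is a central transition state.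

The energies come next. The products lie at a reaction energy of -4.4 kcal/mol. For the back reaction the calculation finds a reverse barrier above the separate products that comes to 76.8 kcal/mol. In the forward direction the saddle point stands at a barrier above the reactant that comes to 72.4 kcal/mol. As to its height, the blind forecast of 68.0 kcal/mol for the barrier came out 4.4 kcal/mol too low.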